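The sugar ring, with its uracil, hydroxyl and hydroxymethyl groups, comes through this step untouched, as does the methylene link to the alkene. Here is our rhodium hydride alkene complex and its product: `[RhH:3]<-1(<-[CH:5](C[C@@H]2[C@@H]([C@@H](CO)O[C@H]2n2c(=O)[nH]c(cc2)=O)O)=[CH2:2]1)(<-[C-:1]#[O+])(<-[C-]#[O+])<-[P](C(C)(C)C)(C(C)(C)C)C(C)(C)C>>[Rh:3](<-[C-:1]#[O+])([C@@H:5]([CH3:2])C[C@@H]1[C@H](O)[C@H](O[C@H]1n1c(=O)[nH]c(cc1)=O)CO)(<-[P](C(C)(C)C)(C(C)(C)C)C(C)(C)C)<-[C-]#[O+]` What happens here is a hydride shift from rhodium to the end carbon of a bound alkene. By the drawing, C2-H3 forms, and Rh3-H3 and Rh3-C2 break. A neural network potential named OrbMol v2 yielded both geometries and energies. At the start Rh3 carries tri-tert-butylphosphine and two carbon monoxide ligands, alongside H3 and the alkene carbons C5 and C2. C5 carries the chain to the sugar ring and stays on rhodium as the alkyl carbon. At the start the alkene lies across the line from Rh3 to H3, so its turn is part of the climb.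

A blind forecast came first, made with a note on the starting form, the drawing and the kind of step in hand, and no number. The forecaster saw a crowded metal centre and charged part of the barrier to the alkene's turn, which weakened back-donation and pushed the substituent towards other ligands. The carbonyls, withdrawing electron density, seemed to ready the hydride, and the electron-rich phosphine seemed able to support the electron-poor arrangement at the top. Hydride transfer to an alkene on rhodium usually came easily in the forecaster's reckoning, but this branched route put the metal on substituted C5, beside the nucleoside chain and the huge phosphine, and that pushed the estimate a little above the linear route. The product looked like a roughly square-planar secondary alkyl, perhaps with a weak agostic contact, and the forecaster judged that the new carbon-hydrogen bond and relief of crowding narrowly outweighed a weak, hindered metal-carbon bond and the lost alkene. The saddle point was pictured as early to central, with H3 still near the metal and the carbon-hydrogen bond well short of finished.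

OrbMol v2 aims to copy ωB97M-V/def2-TZVPD, and a small network trained at this level on like steps corrected the electronic energies. Zero-point energy is not part of the electronic energies, while a hydrogen moves in this step. The measure is gas-phase electronic energy, from the first minimum. The step climbs over a barrier that comes to 17.1 kcal/mol. The barrier is that of one starting conformer. The forecast of 14.0 kcal/mol for the barrier was 3.1 kcal/mol too low. Forms with the ligands rearranged were not computed. Counted from the start, the final form is 1.8 kcal/mol higher, and that form faces a barrier of 15.3 kcal/mol for the way back. For end minus start the forecast stood at -5.0 kcal/mol, 6.8 kcal/mol too low.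

On the geometry, Rh3-H3 moves from 1.55 Å at the outset to 1.61 Å at the top. The guess of 1.62 Å for Rh3-H3 in the transition structure was 0.01 Å too long. At the top C2-H3 is 1.55 Å, at the finish 1.09 Å. The forecast of 1.68 Å for C2-H3 in the transition structure came out 0.13 Å too long. Rh3-C2 is 2.24 Å at the top, and at the top Rh3-C5 comes to 2.12 Å. C5-C2 goes from 1.39 Å at the outset to 1.44 Å at the top and to 1.53 Å at the finish. At the outset Rh3-C1 is 1.92 Å, at the top 1.95 Å, and the angle Rh3-H3-C2 measures 90° at the top.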